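`COC(=O)c1ccc([S@@:1](=O)[O:2][CH2:5][CH:6]=[CH2:9])cc1`

The bonds to settle are C9-S1, which forms, and C5-O2, which breaks, and you can read both off this reaction: `COC(=O)c1ccc([S@@:1](=O)[O:2][CH2:5][CH:6]=[CH2:9])cc1>>COC(=O)c1ccc([S@:1](=O)([CH2:9][CH:6]=[CH2:5])=[O:2])cc1`. The step drawn here, read from left to right, is a [2,3] rearrangement of an allyl sulfinate to an allyl sulfone. What do you have on the left? An allyl sulfinate: S1 bears one doubly bound oxygen, a single bond to O2, and a benzene ring. Where does that ring carry its other substituent? Para to S1 stands a methyl ester group. From O2 the allyl chain begins: C5 is a methylene carbon joined to O2, C6 bears one hydrogen, and C9 is the terminal methylene carbon of the C9-C6 double bond. Which carbon of the chain binds S1? C9, the terminal carbon of that double bond, and not C5, so the allyl group ends up attached through its opposite end. What becomes of the remaining bonds between these atoms? C9-C6 drops to a single bond, C6-C5 rises to a double bond, and O2-S1 rises to a double bond. At the saddle point, the reacting atoms S1, O2, C5, C6 and C9 form a ring of five atoms. What is new on the right? A sulfone: S1 now bears two doubly bound oxygens, the benzene ring and C9, and C5 is a terminal methylene carbon. B3LYP-D3(BJ)/def2-SVP, gas phase, for energies, geometries and harmonic frequencies alike; in this class one molecule passes through the saddle point, and both barriers count from the reactant at its lowest located minimum. A barrier with zero-point energy is the electronic barrier plus the change in the energy that vibrations retain at absolute zero. The electronic barrier of this step, 35.0 kcal/mol, becomes 34.0 kcal/mol with zero-point energy: the correction amounts to -1.0 kcal/mol. Among 48 steps of this class the correction runs from -1.4 kcal/mol to -0.9 kcal/mol in four cases of five, with -1.1 kcal/mol as its median; the step told here lies inside that range. With 1.1 kcal/mol taken off, the electronic barrier met the barrier with zero-point energy within 0.3 kcal/mol in at least four of five counted steps; the same serves for a further step of the class. Here: 35.0 kcal/mol less 1.1 kcal/mol leaves 33.9 kcal/mol, against 34.0 kcal/mol computed: 0.1 kcal/mol apart, inside the margin.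

How often such an estimate holds was counted on some computed cases of the class; for further cases it may hold less often.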